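The first thought on seeing the structures would be of one molecule falling into two: `C[N:3]([CH:6]=O)[CH:1](C)C>>C[CH2:1]C.C[N:3]=[C:6]=O`. In the reactant `C[N:3]([CH:6]=O)[CH:1](C)C`, atom N3 carries a methyl group, the isopropyl carbon C1 and the formyl carbon C6, and H6 is bonded to C6. The oxygen stays on C6 throughout, the methyl group stays on N3, and C1 keeps its two methyl groups and its own hydrogen. The products are propane, `C[CH2:1]C`, and methyl isocyanate, `C[N:3]=[C:6]=O`. Read from the drawing, C1-H6 forms, C6-H6 breaks and C1-N3 breaks, and N3-C6 rises to a double bond. At the transition state the reacting atoms C1, N3, C6 and H6 form a ring of four atoms.

The forecaster pictured H6 moving from C6 to C1 in the same event that cuts C1-N3. The forecaster reasoned that H6 would have to bridge two carbons held apart by the nitrogen pivot. The forecaster argued that overlap for the migrating hydrogen would be poor because the geometry would be far from linear. The forecaster thought that the carbonyl oxygen would help by accepting electron density during the growth of the bond from N3 to C6. The two methyl groups on C1 should donate electron density and should ease the lengthening of the bond to nitrogen. The forecaster concluded that these aids would offset only part of the cost of the four-center transfer. At the saddle point C1-N3 should be stretched beyond a single bond and should stay unbroken. H6 should be shared between C6 and C1, and C1-H6 should still be long. The forecaster assumed that the reaction would be only mildly endothermic; it concluded that the transition state would be central.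

What follows is electronic energy at M06-2X/def2-TZVP on geometries from B3LYP-D3(BJ)/def2-SVP in the gas phase wherever nothing else is named, with each barrier counted from the minimum at the reactant end of the path. The two ends of the path come first among the energies, and the calculation places a reaction energy of 9.0 kcal/mol in electronic energy between the minima at the two ends of the path at M06-2X/def2-TZVP//B3LYP-D3(BJ)/def2-SVP in the gas phase between them. For the climb itself, keeping the structures of the saddle point and of the minima on both sides as B3LYP-D3(BJ)/def2-SVP gave them, the barrier in electronic energy above the minimum at the reactant end of the path in the gas phase is 85.6 kcal/mol at B3LYP-D3(BJ)/def2-SVP, 89.7 kcal/mol at ωB97M-V/def2-TZVP and 91.2 kcal/mol at M06-2X/def2-TZVP. The blind forecast of 72.0 kcal/mol for the barrier in electronic energy above the minimum at the reactant end of the path at M06-2X/def2-TZVP//B3LYP-D3(BJ)/def2-SVP in the gas phase was 19.2 kcal/mol too low.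

The geometry of the saddle point is the next question. For the carbon-nitrogen bond that is cut, the calculation has C1-N3 measuring 1.46 Å at the reactant end of the path and C1-N3 measuring 2.59 Å at the transition state. The forecast of 2.05 Å for C1-N3 was 0.54 Å too short. The bond that H6 leaves shows C6-H6 measuring 1.12 Å at the reactant end of the path and C6-H6 measuring 1.15 Å at the transition state. The bond that H6 makes appears in the optimised structures as C1-H6 measuring 1.10 Å at the product end of the path and C1-H6 measuring 1.91 Å at the transition state. The forecast of 1.48 Å for C1-H6 was 0.43 Å too short.

Turning from distances to electrons, the bond orders are of Wiberg's kind, in the IAO basis and the charges are IAO charges, at B3LYP-D3(BJ)/def2-SVP. The nitrogen atom shows -0.18 e on N3 at the reactant end of the path beside -0.38 e on N3 at the transition state. Among the bonds being cut, the calculation reports C1-N3 with a bond order of 0.23 and C6-H6 with a bond order of 0.76. The two bonds gaining order show C1-H6 with a bond order of 0.12 and N3-C6 with a bond order of 1.41. As for the outline of the path, the path has a single stage. C1-N3 has covered 77% of the way to its product bond order at the transition state, while C1-H6 has covered 13% of the way to its product bond order. C6-H6 has covered 15% of the way to its product bond order. The three forming and breaking bonds have made 35% of their change in bond order on average. The blind forecast that the transition state would be central does not hold: the saddle point is early.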